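`N[CH2:7][CH2:3][OH:9].CC(N)[C:1](N)=[O:6]`

Look at the ring of six reacting atoms: C1, C7, C3, O9, H9 and O6. You can read it off the two reactants, `N[CH2:7][CH2:3][OH:9]` and `CC(N)[C:1](N)=[O:6]`. In the amino alcohol, C7 carries the amino group and is bonded to C3, C3 is bonded to O9, and O9 holds H9. In the amide, C1 is double-bonded to O6 and bears an amino group and the aminoethyl carbon. What has to change? Two bonds form, C1-C7 and O6-H9. Two bonds break, C3-C7 and O9-H9. C3-O9 rises to a double bond and C1-O6 drops to a single bond. The products are `[O:9]=[CH2:3]` and `CC(N)[C:1](N)([OH:6])[CH2:7]N`. The aminomethyl unit and the hydrogen both change partners, and you want to know what the saddle point makes of that.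

The saddle point and the energies are the RGD1 data set's: electronic energies at B3LYP-D3/TZVP in the gas phase, each side as the set optimised it, each molecule on its own. The set assigned the saddle point to this reaction with a trained classifier and reports no path followed from it at a DFT level. Bond orders (Wiberg, IAO basis) and IAO charges are ours, at B3LYP-D3(BJ)/def2-SVP on the set's geometries.

How long are the four bonds there? The optimised structure has 2.38 Å for C1-C7 and 1.01 Å for O6-H9 and 2.37 Å for C3-C7 and 1.62 Å for O9-H9 at the transition state. Look at C7, which sits between its old and its new carbon partner. How much bonding does it keep to each? The bond orders give a C3-C7 bond order of 0.32 and a C1-C7 bond order of 0.34. And the hydrogen? On its two oxygen contacts you find an O6-H9 bond order of 0.70 and an O9-H9 bond order of 0.15. Now turn these into shares of change: C1-C7 has made 36% of its change in bond order, and O6-H9 has made 82% of its change in bond order. On the two new bonds, then: O6-H9 is further along than C1-C7 at the transition state. For the breaking bonds, C3-C7 has made 67% of its change in bond order at the transition state, and O9-H9 has made 82% of its change in bond order. Which side does the structure look like? In the calculation, the saddle point is late.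

How high is the climb? The computed energies show a barrier above the separate reactants that comes to 70.0 kcal/mol. How do the two sides compare? You get a reaction energy that comes to 22.2 kcal/mol. For the way back there remains a reverse barrier of 47.8 kcal/mol above the separate products.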